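Let us begin with what the forecaster has in front of it: the structures, the bonds that change, the level, the medium and the questions asked. It sees no number of the calculation, and neither a distance nor an energy is available to it. So we put the reaction on the board just as it had it: `COC(=O)[N-:1][N+:5](C)=[CH2:2].Fc1ccc([C:6]#[CH:9])cc1>>COC(=O)[N:1]1[N:5](C)[CH2:2][C:6](c2ccc(F)cc2)=[CH:9]1`. As drawn, from left to right, this step is a 1,3-dipolar cycloaddition of an azomethine imine to an alkyne. Partner A is `[CH2:2]=[N+:5](C)[N-:1]C(=O)OC`, which bears N1, C2 and N5, and partner B is `[CH:9]#[C:6]c1ccc(F)cc1`, which bears C6 and C9.

Let us read the drawing slowly. N1 carries the formal negative charge and the ester group. N5 carries the formal positive charge and a methyl group, and it is joined to C2 by a double bond. C6 bears the para-fluorophenyl ring, and C9 is the terminal carbon of the alkyne. Two bonds form, C2-C6 and N1-C9. C2-N5 drops to a single bond, and C6-C9, a triple bond in partner B, is a double bond in the product. The product as drawn contains a five-membered ring.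

Now we follow the forecaster's reasoning. The forecaster judged the two ends of the dipole to differ in character. It expected C6 to be the better electrophilic site of the alkyne, probably mistakenly, since in an arylacetylene that site is usually the terminal carbon, here C9. The forecaster thought C2 not very nucleophilic beside the cationic N5. It expected C2-C6 to be the shorter of the two forming bonds at the saddle point, and it guessed a length for each. On the energy, the forecaster expected the loss of conjugation between N1 and the ester group to raise the barrier. It also expected a free-energy cost for bringing two molecules together, and it guessed a figure for the barrier. The forecaster reasoned that bond formation to an alkyne would be strongly exergonic. It expected the saddle point to come before much bending at the alkyne carbons, and it guessed an early transition state.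

With that on the left of the board, we turn to the calculation on the right. We begin with the shape of the route: the path runs in one stage, and the saddle point has a single imaginary frequency of 341i cm-1. For the energies, the level is PBE0-D3(BJ)/def2-TZVP//B3LYP-D3(BJ)/def2-SVP in the gas phase, the energies are given in free energy (harmonic, 1 atm) and a barrier is counted from the separated molecules, unless something else is named. The climb from the two partners to that saddle point comes out as a barrier that comes to 17.5 kcal/mol in free energy (harmonic, 1 atm) above the separated molecules at PBE0-D3(BJ)/def2-TZVP//B3LYP-D3(BJ)/def2-SVP in the gas phase. The blind forecast of 24.0 kcal/mol for the barrier in free energy (harmonic, 1 atm) above the separated molecules at PBE0-D3(BJ)/def2-TZVP//B3LYP-D3(BJ)/def2-SVP in the gas phase proved 6.5 kcal/mol too high. For the whole step, from the two partners to the ring, we write down a reaction energy that comes to -53.7 kcal/mol in free energy (harmonic, 1 atm) between the separate, relaxed molecules of the two sides at PBE0-D3(BJ)/def2-TZVP//B3LYP-D3(BJ)/def2-SVP in the gas phase.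

Next comes the geometry of the saddle point. The optimised structure has a C2-C6 distance of 2.37 Å at the transition state. The forecast of 2.20 Å for C2-C6 proved 0.17 Å too short. On the nitrogen side of the ring we read an N1-C9 distance of 2.13 Å. The forecast of 2.55 Å for N1-C9 proved 0.42 Å too long. For comparison, the ring itself has a C2-C6 distance of 1.52 Å at the product end of the path and an N1-C9 distance of 1.39 Å. What does the motion across the saddle point look like? C2-C6 makes up 65% of the stretching of the two forming bonds in the imaginary mode, and N1-C9 makes up 35% of the stretching of the two forming bonds in the imaginary mode.

Distances are one view of the structure, and electrons are another. By bond order is meant the Wiberg bond order in the IAO basis, by charge the IAO charge, at B3LYP-D3(BJ)/def2-SVP. Among the multiple bonds drawn in the reactants, the saddle point has C2-N5 with a bond order of 1.46 at the transition state and C6-C9 with a bond order of 2.48. Charge moves between the molecules as well: partner A has given up 0.08 e of charge at the transition state, and partner B has taken up 0.08 e of charge at the transition state. For the nitrogen terminus we set N1 with a charge of -0.37 e at the reactant end of the path beside N1 with a charge of -0.29 e at the transition state. For the alkyne carbon that bears the aryl ring, C6 with a charge of -0.05 e at the reactant end of the path stands beside C6 with a charge of -0.10 e at the transition state.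

That leaves one question: how far along is the saddle point? The two new bonds show C2-C6 with a bond order of 0.25 and N1-C9 with a bond order of 0.31. C2-C6 has made 24% of its change in bond order, and N1-C9 has made 28% of its change in bond order. Along the path N1-C9 and C2-C6 change together. At the transition state, N1-C9 and C2-C6 are about equally far along, with a synchronicity of 0.93 at the transition state. On average the two forming bonds stand at 26% of their change in bond order at the transition state. The blind forecast that the transition state would be early holds: this is an early transition state. For steps of this kind the more reliable ωB97M-V/def2-TZVP puts the reaction energy about 3 kcal/mol higher than PBE0-D3(BJ)/def2-TZVP does, which would make it about -51 kcal/mol in free energy for this step.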